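The bonds to be made and broken are read off the labels of `C[n:1]1[n:9][n:7][c:5](-c2ccccc2C2OCCO2)[n:4]1>>C[N-:1][N+:4]#[C:5]c1ccccc1C1OCCO1.[N:9]#[N:7]`. C5-N7 and N1-N9 break. No bond forms between atoms that start apart. C5-N4 and N9-N7 stay in place and end as the triple bonds drawn on the right-hand side.

What goes in? The reactant `C[n:1]1[n:9][n:7][c:5](-c2ccccc2C2OCCO2)[n:4]1` is one neutral molecule. As drawn it holds three rings: a five-membered ring of four nitrogens and one carbon, a benzene ring, and a five-membered ring of three carbons and two oxygens. The labelled atoms all belong to the first of these. Going round, they run N1, N9, N7, C5, N4 and back to N1.

What comes out? There are two molecules, `C[N-:1][N+:4]#[C:5]c1ccccc1C1OCCO1` and `[N:9]#[N:7]`. The second is dinitrogen, made of N9 and N7. The first keeps N1, N4 and C5 as an open chain, with a formal negative charge on N1 and a formal positive charge on N4.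

As drawn, from left to right, this step is a loss of dinitrogen from a 2,5-disubstituted tetrazole to a nitrile imine.

How do the labelled atoms part? Each of the two breaking bonds joins one atom that leaves to one atom that stays. N7 is cut from C5, and N9 is cut from N1. The pair N9 and N7 stays joined and departs as a unit. N1 and N4 also stay joined, and N4 keeps its link to C5, so the ring opens into the chain drawn in the product. The ring is cut at two places, and its five atoms end up as a fragment of three and a fragment of two.

What does the step bear at its reacting atoms? N1 carries a methyl group. C5 carries the benzene ring. On that benzene ring, the carbon next to the one bonded to C5 bears the ring with two oxygens, joined through the carbon that stands between those two oxygens. N4, N7 and N9 carry no substituent at all. None of the bonds of the methyl group, the benzene ring or the oxygen ring stands among those that change, and all three groups appear unaltered on the right-hand side.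

How far a bond has come means the share that it has made of its change in Wiberg bond order between the path's two ends; energies are electronic, at B3LYP-D3(BJ)/def2-SVP, in the gas phase, counted from the minimum at the reactant end of the path.

The step has a barrier of 42.5 kcal/mol and a reaction energy of +21.5 kcal/mol.

At the saddle point C5-N7 measures 1.82 Å (bond order 0.51) and N1-N9 measures 2.13 Å (bond order 0.34).

At the saddle point the two breaking bonds have come 68% of their way on the mean; its class, 215 steps computed alike, has a median of 68%, with eight of ten from 67% to 70%: this step lies at that median.

Halved at the median of their reaction energies, +18.9 kcal/mol, these steps show a median of 68% at the saddle points of the less uphill half and of 68% in the other half: within a point of each other: in this class the two halves do not part; this step is of the more uphill half.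

Its class beside two others computed alike, in the order of their median reaction energies; each gives that median and the median of how far the bonds have come at the saddle points: a 1,2-shift of hydrogen in a singlet carbene, 74 steps: -53.6 kcal/mol, 48%; a ring closure of an alpha-diazoimine to a 1,2,3-triazole, 69 steps: -21.5 kcal/mol, 20%; this step's class, 215 steps: +18.9 kcal/mol, 68%.

On a next step of this step's class allow for 2 points to either side of the class's median: eight of ten or more of its steps lie within that.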